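One bond has to be made and one has to be broken in `C[O:1][C:4][CH2:3]c1ccccn1>>C[O:1]/[CH:4]=[CH:3]/c1ccccn1`: H3-C4 forms and H3-C3 breaks. In `C[O:1][C:4][CH2:3]c1ccccn1`, C4 holds two bonds, one to O1 of the methoxy group and one to C3, and it carries no hydrogen. C3 has two hydrogens, H3 among them, and it also bears the pyridine ring. In `C[O:1]/[CH:4]=[CH:3]/c1ccccn1` each of those two carbons has one hydrogen, and C3-C4 rises to a double bond. The step drawn here, read from left to right, is a 1,2-shift of hydrogen in a singlet carbene.

The saddle point and the minima on both sides were optimised at B3LYP-D3(BJ)/def2-SVP in gas phase, and each other level here is a single point on those geometries. I make molecules for a living, and when a paper hands me a barrier I want to know which level it belongs to. How high is the barrier for moving H3 from C3 to C4 at the level of the geometry? How far does the number differ at the five other levels? And what is the reaction energy at each of them? Unless something else is named, an energy here is an electronic energy at B3LYP-D3(BJ)/def2-SVP in the gas phase and a barrier is counted from the reactant at its lowest located minimum.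

Take the differences before the barriers themselves. Two of the other levels share one basis set, so they stand side by side. In electronic energy in the gas phase, the change from B3LYP-D3(BJ)/def2-SVP to B3LYP/6-31G(d)//B3LYP-D3(BJ)/def2-SVP raises the barrier, counted from the reactant at its lowest located minimum, by 1.5 kcal/mol. In electronic energy in the gas phase, the change from B3LYP-D3(BJ)/def2-SVP to M06-2X/6-31G(d)//B3LYP-D3(BJ)/def2-SVP raises the barrier, counted from the reactant at its lowest located minimum, by 1.5 kcal/mol. The remaining three levels share another basis set. In electronic energy in the gas phase, the change from B3LYP-D3(BJ)/def2-SVP to B3LYP-D3(BJ)/def2-TZVP//B3LYP-D3(BJ)/def2-SVP moves the barrier, counted from the reactant at its lowest located minimum, by 0.9 kcal/mol: the two values count as about the same. For the next of the three, in electronic energy in the gas phase, the change from B3LYP-D3(BJ)/def2-SVP to PBE0-D3(BJ)/def2-TZVP//B3LYP-D3(BJ)/def2-SVP lowers the barrier, counted from the reactant at its lowest located minimum, by 1.7 kcal/mol. Last of the three, in electronic energy in the gas phase, the change from B3LYP-D3(BJ)/def2-SVP to ωB97M-V/def2-TZVP//B3LYP-D3(BJ)/def2-SVP moves the barrier, counted from the reactant at its lowest located minimum, by 0.6 kcal/mol: the two values count as about the same.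

With those differences in hand, the barriers themselves can be lined up in the same order. H3 has to get over a barrier of 20.2 kcal/mol at B3LYP-D3(BJ)/def2-SVP in the gas phase, in electronic energy, above the reactant at its lowest located minimum. Next in the order comes a barrier of 21.7 kcal/mol at B3LYP/6-31G(d)//B3LYP-D3(BJ)/def2-SVP in the gas phase, in electronic energy, above the reactant at its lowest located minimum. Its partner on that basis set has a barrier of 21.7 kcal/mol at M06-2X/6-31G(d)//B3LYP-D3(BJ)/def2-SVP in the gas phase, in electronic energy, above the reactant at its lowest located minimum. The second group opens with a barrier of 21.1 kcal/mol at B3LYP-D3(BJ)/def2-TZVP//B3LYP-D3(BJ)/def2-SVP in the gas phase, in electronic energy, above the reactant at its lowest located minimum. After it stands a barrier of 18.5 kcal/mol at PBE0-D3(BJ)/def2-TZVP//B3LYP-D3(BJ)/def2-SVP in the gas phase, in electronic energy, above the reactant at its lowest located minimum. The list closes with a barrier of 20.8 kcal/mol at ωB97M-V/def2-TZVP//B3LYP-D3(BJ)/def2-SVP in the gas phase, in electronic energy, above the reactant at its lowest located minimum.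

Now the other end of the step, where H3 has reached C4 and the product stands. The reference here is a reaction energy of -55.2 kcal/mol at B3LYP-D3(BJ)/def2-SVP in the gas phase, in electronic energy, between the reactant and the product, each at its lowest located minimum. In the same order of levels, the next entry is a reaction energy of -54.4 kcal/mol at B3LYP/6-31G(d)//B3LYP-D3(BJ)/def2-SVP in the gas phase, in electronic energy, between the reactant and the product, each at its lowest located minimum, and its partner has a reaction energy of -53.5 kcal/mol at M06-2X/6-31G(d)//B3LYP-D3(BJ)/def2-SVP in the gas phase, in electronic energy, between the reactant and the product, each at its lowest located minimum. The second group opens with a reaction energy of -53.3 kcal/mol at B3LYP-D3(BJ)/def2-TZVP//B3LYP-D3(BJ)/def2-SVP in the gas phase, in electronic energy, between the reactant and the product, each at its lowest located minimum. Behind it come a reaction energy of -54.5 kcal/mol at PBE0-D3(BJ)/def2-TZVP//B3LYP-D3(BJ)/def2-SVP in the gas phase, in electronic energy, between the reactant and the product, each at its lowest located minimum and a reaction energy of -50.5 kcal/mol at ωB97M-V/def2-TZVP//B3LYP-D3(BJ)/def2-SVP in the gas phase, in electronic energy, between the reactant and the product, each at its lowest located minimum.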